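Student: For `[CH:6]#[N+:8][NH-:1].CC(=O)c1ccc([C:7]#[CH:5])cc1>>CC(=O)c1ccc(-[c:7]2[nH:1][n:8][cH:6][cH:5]2)cc1`, how high is the barrier, and how far does that number differ from one level of theory to the next?

Tutor: Start with the bonds. C6-C5 has to form and N1-C7 has to form, and no bond is drawn as breaking. Now see where those atoms sit. In `[CH:6]#[N+:8][NH-:1]` the chain runs from C6 through N8 to N1: C6 is triple-bonded to N8, N8 carries the positive charge and N1 carries the negative charge. In `[CH:5]#[C:7]c1ccc(C(C)=O)cc1` the triple bond joins C5, the terminal carbon, to C7, and C7 is attached to a benzene ring with an acetyl group on the opposite side. C6 meets C5 and N1 meets C7, so N1, N8, C6, C5 and C7 make up the five-membered ring of `CC(=O)c1ccc(-[c:7]2[cH:5][cH:6][n:8][nH:1]2)cc1`, with the benzene ring on C7.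

The step drawn here, read from left to right, is a 1,3-dipolar cycloaddition of a nitrile imine to an alkyne.

At the saddle point the reacting atoms form a ring of five atoms. That saddle point and the minima on both sides were optimised at B3LYP-D3(BJ)/def2-SVP, and every other level here is a single point on those geometries. So, how high is the saddle point, what is the energy between the two sides, and how far do the answers differ from level to level?

The setting, unless another is named: electronic energy, B3LYP-D3(BJ)/def2-SVP, the gas phase, with a barrier measured from the separated molecules. For this step the calculation gives a barrier that comes to 4.9 kcal/mol in electronic energy above the separated molecules at B3LYP-D3(BJ)/def2-SVP in the gas phase. Between the two sides of the drawing stands a reaction energy that comes to -110.7 kcal/mol in electronic energy between the separate, relaxed molecules of the two sides at B3LYP-D3(BJ)/def2-SVP in the gas phase.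

Now the single points. Staying with the same basis set, take B3LYP/def2-SVP. This single point yields a barrier that comes to 9.9 kcal/mol in electronic energy above the separated molecules at B3LYP/def2-SVP//B3LYP-D3(BJ)/def2-SVP in the gas phase. For the two sides it has a reaction energy that comes to -105.3 kcal/mol in electronic energy between the separate, relaxed molecules of the two sides at B3LYP/def2-SVP//B3LYP-D3(BJ)/def2-SVP in the gas phase. Set against B3LYP-D3(BJ)/def2-SVP, B3LYP/def2-SVP//B3LYP-D3(BJ)/def2-SVP raises the barrier, counted from the separated molecules, by 5.0 kcal/mol; both barriers are in electronic energy in the gas phase.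

Next, the basis set is exchanged, which brings us to B3LYP-D3(BJ)/6-31G(d). Its single point has a barrier that comes to 3.7 kcal/mol in electronic energy above the separated molecules at B3LYP-D3(BJ)/6-31G(d)//B3LYP-D3(BJ)/def2-SVP in the gas phase. The two sides are separated by a reaction energy that comes to -111.2 kcal/mol in electronic energy between the separate, relaxed molecules of the two sides at B3LYP-D3(BJ)/6-31G(d)//B3LYP-D3(BJ)/def2-SVP in the gas phase. Set against B3LYP-D3(BJ)/def2-SVP, B3LYP-D3(BJ)/6-31G(d)//B3LYP-D3(BJ)/def2-SVP lowers the barrier, counted from the separated molecules, by 1.2 kcal/mol; both barriers are in electronic energy in the gas phase.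

Then comes a change of functional on that basis set, M06-2X/6-31G(d). The computed step now has a barrier that comes to 6.4 kcal/mol in electronic energy above the separated molecules at M06-2X/6-31G(d)//B3LYP-D3(BJ)/def2-SVP in the gas phase. Its two sides stand apart by a reaction energy that comes to -116.5 kcal/mol in electronic energy between the separate, relaxed molecules of the two sides at M06-2X/6-31G(d)//B3LYP-D3(BJ)/def2-SVP in the gas phase. Set against B3LYP-D3(BJ)/def2-SVP, M06-2X/6-31G(d)//B3LYP-D3(BJ)/def2-SVP raises the barrier, counted from the separated molecules, by 1.5 kcal/mol; both barriers are in electronic energy in the gas phase.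

Last, with one more exchange of basis set, this single point yields a barrier that comes to 9.5 kcal/mol in electronic energy above the separated molecules at M06-2X/def2-TZVP//B3LYP-D3(BJ)/def2-SVP in the gas phase. For the two sides we have a reaction energy that comes to -108.5 kcal/mol in electronic energy between the separate, relaxed molecules of the two sides at M06-2X/def2-TZVP//B3LYP-D3(BJ)/def2-SVP in the gas phase. Set against B3LYP-D3(BJ)/def2-SVP, M06-2X/def2-TZVP//B3LYP-D3(BJ)/def2-SVP raises the barrier, counted from the separated molecules, by 4.6 kcal/mol; both barriers are in electronic energy in the gas phase.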